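Exam question: starting from the structures, follow the step `CC/[CH:2]=[N+:3](/C)[O-:1].C[C:5](C(F)F)=[CH2:7]>>CC[C@@H:2]1[N:3](C)[O:1][CH2:7][C@@:5]1(C)C(F)F` along its path and state where the transition state lies and how the new bonds develop.

Answer: the left partner, `CC/[CH:2]=[N+:3](/C)[O-:1]`, has an ethyl group and one hydrogen on C2, and C2 is double-bonded to N3. N3 carries a methyl group and the formal positive charge, and it is bonded to O1, which carries the formal negative charge. The other partner, `C[C:5](C(F)F)=[CH2:7]`, has a methyl group and a difluoromethyl group on C5, and C5 is double-bonded to C7, a methylene end. As drawn, from left to right, this step is a 1,3-dipolar cycloaddition of a nitrone to an alkene.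

C2 and O1 stand at the two ends of the chain C2, N3, O1, and C5 and C7 are the two alkene carbons, so two bonds form: C2-C5 and O1-C7. C2-N3 drops to a single bond, and C5-C7 drops to a single bond. The product, `CC[C@@H:2]1[N:3](C)[O:1][CH2:7][C@@:5]1(C)C(F)F`, has a five-membered ring of C2, N3, O1, C7 and C5, with the ethyl group on C2, a methyl group on N3, and a methyl and the difluoromethyl group on C5. The transition state treated here is exo, with the methyl group on C5 as the reference group.

Bond orders are Wiberg bond orders in the IAO basis. Here the level is B3LYP-D3(BJ)/def2-SVP in the gas phase, energies are told in electronic energy and a barrier is measured from the complex of the two partners, save where something else is named.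

Start with the distances C2-C5 and O1-C7 in the calculation: at 2% of the stretch of the path in which the bonds change, the electronic energy at B3LYP-D3(BJ)/def2-SVP in the gas phase is 7.2 kcal/mol above the complex of the two partners, with C2-C5 at 2.79 Å (bond order 0.05), O1-C7 at 2.52 Å (0.08).

Where does the transition state lie? The transition state comes at 53% of the stretch of the path in which the bonds change. At which lengths do C2-C5 and O1-C7 stand there? At 53% of the stretch of the path in which the bonds change, the electronic energy at B3LYP-D3(BJ)/def2-SVP in the gas phase is 19.0 kcal/mol above the complex of the two partners, with C2-C5 at 2.23 Å (bond order 0.37), O1-C7 at 2.03 Å (0.42).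

How high is the climb to it? The calculation gives a barrier of 19.0 kcal/mol at B3LYP-D3(BJ)/def2-SVP in the gas phase, in electronic energy, above the complex of the two partners. Beside it stands a barrier of 22.4 kcal/mol at ωB97M-V/def2-TZVP//B3LYP-D3(BJ)/def2-SVP in the gas phase, in electronic energy, above the complex of the two partners.

How far have the bond changes come there? Judged by how far the bond changes have come at the transition state, 41% on average (under 40% early, over 60% late), the transition state is central; the per cent of the stretch says where it lies on the way, which is another measure.

Do C2-C5 and O1-C7 change together or one after the other? Along the path O1-C7 and C2-C5 change together. How do the two stand against each other at the transition state? At the transition state, O1-C7 and C2-C5 are about equally far along. By which point of the stretch has each made half of its change? C2-C5 has made half of its change by 60% of the stretch of the path in which the bonds change, and O1-C7 has made half of its change by 58% of that stretch. Along the path the bonds change in one stage.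

Finally, the same two bonds, C2-C5 and O1-C7: at 100% of the stretch of the path in which the bonds change, the electronic energy at B3LYP-D3(BJ)/def2-SVP in the gas phase is 8.9 kcal/mol below the complex of the two partners, with C2-C5 at 1.70 Å (bond order 0.89), O1-C7 at 1.49 Å (0.92).

From the point at 100% of that stretch the energy has 9.2 kcal/mol yet to fall to the minimum at the product end of the path. The step has a -18.1 kcal/mol reaction energy at B3LYP-D3(BJ)/def2-SVP in the gas phase, in electronic energy, between the minima at the two ends of the path.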